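`C[C@@:5]1(c2cccc(Cl)c2)[CH2:9][C:2](=O)[O:4]1`

C9-C2 and C5-O4 are the two bonds that break, and no new pair of atoms is joined. C9-C5 rises to a double bond, and O4-C2 rises to a double bond. The whole change, with labels on the reacting atoms, is `C[C@@:5]1(c2cccc(Cl)c2)[CH2:9][C:2](=O)[O:4]1>>C[C:5](c1cccc(Cl)c1)=[CH2:9].O=[C:2]=[O:4]`.

The reactant is `C[C@@:5]1(c2cccc(Cl)c2)[CH2:9][C:2](=O)[O:4]1`, a molecule built on a four-membered ring of three carbons and one oxygen. Going round that ring, C5 is joined to C9, C9 to C2, C2 to O4, and O4 back to C5. C2 also carries a carbonyl oxygen, which lies outside the ring. C9 is a methylene carbon with two hydrogens and no other group on it. C5 carries the two substituents of the molecule: a methyl group and a benzene ring. That benzene ring has a chlorine meta to the ring carbon attached to C5. With C9 and O4 as its other two neighbours, C5 has four different groups on it and is a stereocentre as drawn.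

Two molecules come out of the ring. One is the alkene `[CH2:9]=[C:5](C)c1cccc(Cl)c1`, in which C5 and C9 are the two doubly bonded carbons. The methyl group and the chlorophenyl group both stay on C5, which is no longer a stereocentre, and both hydrogens stay on C9, which is now a methylene end. The chlorine stays where it was on the benzene ring, and no bond of that ring changes. The other molecule is carbon dioxide, `O=[C:2]=[O:4]`, made up of C2, O4 and the carbonyl oxygen. No hydrogen moves anywhere in this reaction.

For this reaction's class there is a card, counted over 30 reactions that we computed ourselves; as drawn, each is a loss of carbon dioxide from a beta-lactone ([2+2] cycloreversion to an alkene), and each has a path that joins its two ends; all of them start from a 4,4-disubstituted beta-lactone, and vary in the group on the ring carbon of the beta-lactone that bears the ring oxygen and a methyl group. The level is ωB97M-V/def2-TZVP//B3LYP-D3(BJ)/def2-SVP in the gas phase, the energies are electronic, and a barrier counts from the minimum at the reactant end of the path. The card's barriers have a median of 38.9 kcal/mol; eight of ten lie between 36.6 kcal/mol and 41.0 kcal/mol. The card's test on itself: each member is left out in turn and given the median of the others; the mean absolute error is 1.5 kcal/mol, and 70% of the estimates lie within two kcal/mol. For this reaction the estimate, the median of the other members, is 38.9 kcal/mol. The barrier from the calculation itself is 38.1 kcal/mol. This barrier lies inside the span in which eight of ten of the card's barriers lie. The estimate is 0.8 kcal/mol too high; this miss is smaller than the card's mean error, 1.5 kcal/mol. At the saddle point, for C9-C2 the card's middle eight tenths run from 1.69 Å to 1.76 Å, the card's estimate is 1.73 Å, the calculated length 1.70 Å; for C5-O4 the card's middle eight tenths run from 2.18 Å to 2.29 Å, the card's estimate is 2.23 Å, the calculated length 2.27 Å. Judged by how far the bond changes have come, the transition state is central.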